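What sits on or next to the reacting atoms? The labelled reactant is `CO[B:6](OC)[C@@H:9]1[CH:8]=[CH:7][CH:2]=[C:5]1c1cccnc1`. It is a five-membered carbon ring. The dimethoxyboryl group, with its boron B6, stands on C9, the one saturated ring carbon. C9 has two ring neighbours: C8, which carries a hydrogen, and C5, which carries the pyridyl group. The drawn double bonds are C8-C7 and C2-C5. Both paths start from this connectivity.

Where can boron go? Each neighbour of C9 is a possible destination, and that gives a fork. The shift away from the group is drawn as `CO[B:6](OC)[C@@H:9]1[CH:8]=[CH:7][CH:2]=[C:5]1c1cccnc1>>CO[B:6](OC)[C@H:8]1[CH:9]=[C:5](c2cccnc2)[CH:2]=[CH:7]1`. Here B6-C8 forms and B6-C9 breaks, C9-C5 and C7-C2 gain double-bond character, and C8-C7 and C2-C5 drop to a single bond. The shift onto the substituted carbon is drawn as `CO[B:6](OC)[C@H:9]1[CH:8]=[CH:7][CH:2]=[C:5]1c1cccnc1>>CO[B:6](OC)[C@@:5]1(c2cccnc2)[CH:9]=[CH:8][CH:7]=[CH:2]1`. Here B6-C5 forms and B6-C9 breaks, C9-C8 and C2-C7 gain double-bond character, and C5-C2 and C7-C8 drop to a single bond. C5 then carries boron and the pyridyl group on one ring carbon. The reactants drawn for the two paths are mirror images, but either enantiomer can take either path.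

What could be foretold from these drawings alone? One would expect the difference to lie at the carbon that receives boron. The forecaster reasoned that boron approaching C5 would meet a carbon already attached to an aryl ring. It reasoned that the pyridyl ring would lose its conjugation with the diene on that path. The forecaster expected that a plain methine at C8 would bring neither penalty, and it expected the pyridyl group to stay conjugated on that side. The forecaster judged that the shift away from the group would have the lower barrier, and it guessed a size for the gap.

What follows is electronic energy at ωB97M-V/def2-TZVP on geometries from B3LYP-D3(BJ)/def2-SVP in the gas phase wherever nothing else is named, with each barrier counted from the reactant at its lowest located minimum. The blind forecast that the shift away from the group path would have the lower barrier holds: the barrier in electronic energy above the reactant at its lowest located minimum at ωB97M-V/def2-TZVP//B3LYP-D3(BJ)/def2-SVP in the gas phase on the shift away from the group path, 16.1 kcal/mol, is lower than that on the shift onto the substituted carbon path, 18.4 kcal/mol. As to the size of the margin, the blind forecast of 3.0 kcal/mol for the gap by which the shift away from the group path would lie below the other, both barriers taken in electronic energy above the reactant at its lowest located minimum at ωB97M-V/def2-TZVP//B3LYP-D3(BJ)/def2-SVP in the gas phase, came out 0.7 kcal/mol too large, which counts as a hit.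

What has to be known next is how far each boron-carbon bond has moved at its saddle point. For that scale, bond orders are Wiberg bond orders in the IAO basis, at B3LYP-D3(BJ)/def2-SVP. One optimised saddle point has lengths of 1.80 Å for B6-C8 and 1.81 Å for B6-C9 at the transition state of the shift away from the group path. In bond order, B6-C8 has covered 54% of the way to its product bond order, and B6-C9 has covered 48% of the way to its product bond order. What of the other saddle point? It has lengths of 1.80 Å for B6-C5 and 1.87 Å for B6-C9 at the transition state of the shift onto the substituted carbon path. Measured by bond order, B6-C5 has covered 59% of the way to its product bond order, and B6-C9 has covered 56% of the way to its product bond order.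

What can be said of the two paths on their barriers? The shift away from the group path is favoured over the shift onto the substituted carbon path, of the paths computed. In figures, the barrier in electronic energy above the reactant at its lowest located minimum at ωB97M-V/def2-TZVP//B3LYP-D3(BJ)/def2-SVP in the gas phase of the shift onto the substituted carbon path lies 2.3 kcal/mol above that of the shift away from the group path.

Where do the two saddle points differ? The bond that both paths break is the one to compare directly. B6-C9 at the transition state of the shift away from the group path, 1.81 Å, is shorter than that bond at the transition state of the shift onto the substituted carbon path, 1.87 Å. Its bond order tells the same bond's progress: the share of its change in bond order that B6-C9 has made at the transition state of the shift away from the group path, 48%, is smaller than that at the transition state of the shift onto the substituted carbon path, 56%. Where on the path does each transition state stand? The transition state is central in both paths.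

And the two products? The reaction energy in electronic energy between the separate, relaxed molecules of the two sides at ωB97M-V/def2-TZVP//B3LYP-D3(BJ)/def2-SVP in the gas phase on the shift onto the substituted carbon path, 8.5 kcal/mol, is higher than that on the shift away from the group path, 2.1 kcal/mol.

How do the two barriers stand at the level of the geometries? The barrier in electronic energy above the reactant at its lowest located minimum at B3LYP-D3(BJ)/def2-SVP in the gas phase on the shift away from the group path, 17.2 kcal/mol, is lower than that on the shift onto the substituted carbon path, 19.6 kcal/mol.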